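`CC[S:5]([CH2:6][CH3:3])=[N:1]S(=O)(=O)c1ccccc1Cl`

Two ethyl groups sit on the sulfur S5 of the reactant, and the same sulfur is drawn with a double bond to N1. N1 carries a sulfonyl group, whose sulfur bears two doubly bonded oxygens and a benzene ring; on that ring, chlorine stands on the carbon next to the one bonded to the sulfonyl sulfur. In the labelled ethyl group, the methylene carbon C6 is bonded to S5, and the methyl carbon C3 carries H3 among its three hydrogens. The step as drawn is `CC[S:5]([CH2:6][CH3:3])=[N:1]S(=O)(=O)c1ccccc1Cl>>[CH2:3]=[CH2:6].CC[S:5][NH:1]S(=O)(=O)c1ccccc1Cl`. As drawn, from left to right, this step is a syn elimination of a sulfilimine over five centres, the nitrogen taking the beta hydrogen, giving an alkene and a sulfenamide.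

The left side is one molecule, the sulfilimine `CC[S:5]([CH2:6][CH3:3])=[N:1]S(=O)(=O)c1ccccc1Cl`. The right side has two molecules. One is the alkene `[CH2:3]=[CH2:6]`, ethene, built from C3 and C6, each with two hydrogens. The other is the sulfenamide `CC[S:5][NH:1]S(=O)(=O)c1ccccc1Cl`, in which S5 carries the unlabelled ethyl group and N1, and N1 carries the former H3 and the sulfonyl group. H3-N1 is the new bond on the product side. H3-C3 breaks, and H3 passes from C3 to N1. C6-S5 breaks as well, and this cuts the two-carbon unit away from sulfur. C3-C6 rises to a double bond. The bond between sulfur and nitrogen is drawn double on the left and single on the right. S5 has three bonded neighbours on the left and two on the right, whereas N1 has two on the left and three on the right.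

All energies are electronic energies in the gas phase; each reaction energy is taken between the separate, relaxed molecules of the two sides; one set of geometries, optimised at B3LYP-D3(BJ)/def2-SVP, serves both levels. This step's reaction energy reads -5.5 kcal/mol at B3LYP/def2-SVP and 1.9 kcal/mol at B3LYP-D3(BJ)/def2-SVP, a shift of +7.4 kcal/mol; so the reaction energy changes sign with the level. In this class, with 95 steps counted, shifts run from +5.5 kcal/mol to +9.0 kcal/mol in eight cases of ten, with a median of +6.2 kcal/mol; this step, one of those counted, lies inside that span. Given a further step of the class, add 6.2 kcal/mol to the value at B3LYP/def2-SVP, and the result estimates that step's reaction energy at B3LYP-D3(BJ)/def2-SVP, give or take 2.8 kcal/mol, as far as that span reaches from the median; such a margin covers the move from one level to the other and says nothing of the error left at the second. On this step: -5.5 kcal/mol plus 6.2 kcal/mol gives 0.7 kcal/mol, where B3LYP-D3(BJ)/def2-SVP gives 1.9 kcal/mol, a gap of 1.2 kcal/mol, inside the margin; the rule aside, 7.4 kcal/mol separates the value at B3LYP/def2-SVP from the value at B3LYP-D3(BJ)/def2-SVP.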